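The forecaster could see the two drawn structures, the list of bonds that change, the level of theory and the medium; it could see no energy, no length and no charge from the calculation. The reaction is `O[O-:1].C/C=C/[CH2:2][Br:9]>>C/C=C/[CH2:2][O:1]O.[Br-:9]`. As drawn, a hydroperoxide anion carries its formal negative charge on the terminal oxygen O1, and a crotyl bromide carries Br9 on the methylene carbon C2, which stands next to a carbon-carbon double bond. O1-C2 forms and C2-Br9 breaks, and the charge ends on a free bromide ion. For the names used below, partner A is `[O-:1]O`, which bears O1, and partner B is `C/C=C/[CH2:2][Br:9]`, which bears C2 and Br9.

The forecaster pictured a back-side displacement at C2 in a single event. It reasoned that the lone pairs on the neighbouring oxygen should make the attacking oxygen a strong nucleophile for its basicity. The forecaster thought that a primary carbon would offer little hindrance to the approach. It reasoned that the adjacent double bond would conjugate with the partial bonds at C2 and should stabilise the saddle point. Bromide was thought to be a good leaving group. The forecaster argued that the continuum would stabilise the localised charge of the anion better than the spread-out charge at the saddle point, and that this would add to the barrier. The forecaster concluded that the barrier should lie at the easy end for displacements of this kind, with the cost of bringing two molecules together included. For the geometry, the forecaster reasoned that a strong bond made, a weak bond lost and a stable halide released would push the saddle point toward the reactant side. The forecaster therefore expected a carbon-bromine bond moderately stretched, a carbon-oxygen distance still long, and an early transition state.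

The geometry of the optimised saddle point comes next, starting with the forming bond: the structure has O1-C2 at 2.51 Å at the transition state, against O1-C2 at 1.44 Å at the product end of the path. On this distance, the blind forecast of 2.10 Å for O1-C2 at the transition state was 0.41 Å too short. The breaking bond starts with C2-Br9 at 2.03 Å at the reactant end of the path, and the saddle point shows C2-Br9 at 2.28 Å at the transition state. The forecast of 2.40 Å for C2-Br9 was 0.12 Å too long, which counts as a hit. The three reacting atoms make an angle O1-C2-Br9 of 164° at the transition state, and the structure has a single imaginary frequency of 257i cm-1.

How far each bond has come is a matter of bond orders; charges are IAO charges and bond orders are Wiberg bond orders in the IAO basis, at B3LYP-D3(BJ)/ma-def2-SVP (with p functions on hydrogen). The saddle point shows O1-C2 with a bond order of 0.14 at the transition state and C2-Br9 with a bond order of 0.62. In terms of progress, O1-C2 has made 15% of its change in bond order, while C2-Br9 has made 31% of its change in bond order. Over both bonds, the two forming and breaking bonds have made 23% of their change in bond order on average. As to where the saddle point lies on the path, the blind forecast that the transition state would be early holds: this is an early transition state.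

The charges tell where the electrons go. The attacking oxygen carries -0.84 e on O1 at the reactant end of the path and -0.70 e on O1 at the transition state. The leaving group carries -0.17 e on Br9 at the reactant end of the path and -0.45 e on Br9 at the transition state.

The remaining question is the height of the barrier, and a convention is needed for it: barriers are counted from the separated molecules; the geometries were optimised in that medium too; unless something else is named they are given in free energy (low modes after Grimme, 1 atm), in a conductor-like polarizable continuum model of acetonitrile, at ωB97M-V/def2-TZVP//B3LYP-D3(BJ)/ma-def2-SVP (with p functions on hydrogen). The step as a whole has a reaction energy of -43.6 kcal/mol in free energy (low modes after Grimme, 1 atm) between the separate, relaxed molecules of the two sides at ωB97M-V/def2-TZVP//B3LYP-D3(BJ)/ma-def2-SVP (with p functions on hydrogen) in a conductor-like polarizable continuum model of acetonitrile. For the climb to the saddle point the calculation finds a barrier in free energy (low modes after Grimme, 1 atm) above the separated molecules at ωB97M-V/def2-TZVP//B3LYP-D3(BJ)/ma-def2-SVP (with p functions on hydrogen) in a conductor-like polarizable continuum model of acetonitrile that comes to 12.5 kcal/mol. Against that value, the blind forecast of 15.0 kcal/mol for the barrier in free energy (low modes after Grimme, 1 atm) above the separated molecules at ωB97M-V/def2-TZVP//B3LYP-D3(BJ)/ma-def2-SVP (with p functions on hydrogen) in a conductor-like polarizable continuum model of acetonitrile was 2.5 kcal/mol too high.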